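`COC(=O)[C:6](C)=[N+:3]=[N-:1].c1coc([C:2]#[N:4])n1`

The ring of reacting atoms at the saddle point has five members, C6, N3, N1, N4 and C2, and it comes from this step: `COC(=O)[C:6](C)=[N+:3]=[N-:1].c1coc([C:2]#[N:4])n1>>COC(=O)[C@:6]1(C)[N:3]=[N:1][N:4]=[C:2]1c1ncco1`. The step drawn here, read from left to right, is a 1,3-dipolar cycloaddition of a diazo compound to a nitrile. On the left, C6 is the diazo carbon; it carries the ester group and a methyl group and is bonded to N3, which is bonded to N1. On the right stands the cyano group, C2 triple-bonded to N4, attached to an oxazole ring. Two bonds form, C6-C2 and N1-N4. C6-N3 drops to a single bond, and the triple bond C2-N4 becomes a double bond. The drawn product is a new ring with the ester and methyl groups on C6 and the oxazole on C2.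

A synthetic chemist wants plain answers from this. How high is the barrier? How much does that number depend on the level it is read at? And what about the reaction energy? The saddle point and the minima on both sides were optimised at B3LYP-D3(BJ)/def2-SVP in the gas phase, and every other level here is a single point on those geometries. Unless something else is named, an energy here is an electronic energy at B3LYP-D3(BJ)/def2-SVP in the gas phase, and a barrier is counted from the separated molecules.

Start with the shifts, and first with the dispersion term: at B3LYP-D3(BJ)/def2-SVP, in electronic energy, the D3(BJ) dispersion term lowers the barrier, counted from the separated molecules, by 8.0 kcal/mol. Next come two changes of basis set. Set against B3LYP-D3(BJ)/def2-SVP, B3LYP-D3(BJ)/6-31G(d)//B3LYP-D3(BJ)/def2-SVP lowers the barrier, counted from the separated molecules, by 1.3 kcal/mol, both in electronic energy in the gas phase. Set against B3LYP-D3(BJ)/def2-SVP, B3LYP-D3(BJ)/def2-TZVP//B3LYP-D3(BJ)/def2-SVP raises the barrier, counted from the separated molecules, by 4.0 kcal/mol, both in electronic energy in the gas phase. Two levels remain, both with another functional in their names. Set against B3LYP-D3(BJ)/def2-SVP, PBE0-D3(BJ)/def2-SVP//B3LYP-D3(BJ)/def2-SVP lowers the barrier, counted from the separated molecules, by 1.3 kcal/mol, both in electronic energy in the gas phase. Set against B3LYP-D3(BJ)/def2-SVP, PBE0-D3(BJ)/def2-TZVP//B3LYP-D3(BJ)/def2-SVP raises the barrier, counted from the separated molecules, by 2.0 kcal/mol, both in electronic energy in the gas phase.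

Now the barriers themselves, in the same order. The geometry's own level opens with a 15.9 kcal/mol barrier in electronic energy above the separated molecules at B3LYP-D3(BJ)/def2-SVP in the gas phase. Next stands a 23.9 kcal/mol barrier in electronic energy above the separated molecules at B3LYP/def2-SVP//B3LYP-D3(BJ)/def2-SVP in the gas phase. The first change of basis set comes with a 14.6 kcal/mol barrier in electronic energy above the separated molecules at B3LYP-D3(BJ)/6-31G(d)//B3LYP-D3(BJ)/def2-SVP in the gas phase. The second brings a 19.9 kcal/mol barrier in electronic energy above the separated molecules at B3LYP-D3(BJ)/def2-TZVP//B3LYP-D3(BJ)/def2-SVP in the gas phase. The pair with the other functional starts with a 14.6 kcal/mol barrier in electronic energy above the separated molecules at PBE0-D3(BJ)/def2-SVP//B3LYP-D3(BJ)/def2-SVP in the gas phase. Its partner has a 17.9 kcal/mol barrier in electronic energy above the separated molecules at PBE0-D3(BJ)/def2-TZVP//B3LYP-D3(BJ)/def2-SVP in the gas phase.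

What about the far end of the step, the ring product against the two starting molecules? The geometry's own level has a reaction energy of -11.0 kcal/mol in electronic energy between the separate, relaxed molecules of the two sides at B3LYP-D3(BJ)/def2-SVP in the gas phase. Next stands a reaction energy of -3.2 kcal/mol in electronic energy between the separate, relaxed molecules of the two sides at B3LYP/def2-SVP//B3LYP-D3(BJ)/def2-SVP in the gas phase. The two changes of basis set come next, the first with a reaction energy of -13.9 kcal/mol in electronic energy between the separate, relaxed molecules of the two sides at B3LYP-D3(BJ)/6-31G(d)//B3LYP-D3(BJ)/def2-SVP in the gas phase. The second brings a reaction energy of -6.2 kcal/mol in electronic energy between the separate, relaxed molecules of the two sides at B3LYP-D3(BJ)/def2-TZVP//B3LYP-D3(BJ)/def2-SVP in the gas phase. The other functional starts with a reaction energy of -18.9 kcal/mol in electronic energy between the separate, relaxed molecules of the two sides at PBE0-D3(BJ)/def2-SVP//B3LYP-D3(BJ)/def2-SVP in the gas phase. The list closes with a reaction energy of -16.2 kcal/mol in electronic energy between the separate, relaxed molecules of the two sides at PBE0-D3(BJ)/def2-TZVP//B3LYP-D3(BJ)/def2-SVP in the gas phase.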